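Student: In this rearrangement the isopropyl carbon moves from nitrogen to oxygen; how do I follow that along the path, and where does the top of it lie?

Tutor: Let us start at the reactant end, where every bond is still as drawn. The reactant is `C[C:8](=O)[N+:3](C)([O-:2])[CH:7](C)C`. The nitrogen N3 carries a formal positive charge and four neighbours: the acetyl carbon C8, a methyl group, the oxygen O2 with its formal negative charge, and the isopropyl carbon C7. The product is `C[C:8](=O)[N:3](C)[O:2][CH:7](C)C`. Here N3 is neutral and has three neighbours, and O2 now stands between N3 and C7. Compare the two drawings bond by bond. C7-N3 breaks. C7-O2 forms. The link between N3 and O2 is there on both sides, so C7 moves from one atom to that atom's direct neighbour. The formal charges of the reactant are gone in the product.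

That leaves the questions for the calculation. How high is the top of the path? Where in the course of the bond changes does it lie? Which of the two bonds has come further there? And does the path pass through anything on the way, or is it one sweep?

Two conventions come in here. On energies, barriers are counted from the minimum at the reactant end of the path; unless something else is named they are given in electronic energy, in the gas phase, at B3LYP-D3(BJ)/def2-SVP. On the electronic bookkeeping, the charges are IAO charges and the bond orders are of Wiberg's kind, in the IAO basis.

Now walk along. Look at C7 and its two partners, N3 on one side and O2 on the other, at the start of the stretch: at 2% of the stretch of the path in which the bonds change the electronic energy at B3LYP-D3(BJ)/def2-SVP in the gas phase is 37.7 kcal/mol above the minimum at the reactant end of the path, with C7-O2 at 2.13 Å (bond order 0.03), C7-N3 at 1.79 Å (0.73). Keep both distances and both bond orders in mind as your reference for what comes next.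

The next thing to look for is the top. In the calculation the transition state comes at 29% of the stretch of the path in which the bonds change, and judged by how far the bond changes have come, the transition state is early. At that place the three atoms stand like this: at 29% of the stretch of the path in which the bonds change the electronic energy at B3LYP-D3(BJ)/def2-SVP in the gas phase is 47.9 kcal/mol above the minimum at the reactant end of the path, with C7-O2 at 2.02 Å (bond order 0.28), C7-N3 at 1.93 Å (0.41). As for which bond has come further, C7-N3 is further along than C7-O2 at the transition state. Each bond also has its own midpoint on the path: C7-N3 is half changed at 27% of the stretch of the path in which the bonds change, and C7-O2 is half changed at 44% of that stretch.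

How high is that top? The optimised path has a barrier in electronic energy above the minimum at the reactant end of the path at B3LYP-D3(BJ)/def2-SVP in the gas phase that comes to 47.9 kcal/mol. Single points on the same geometries yield a barrier in electronic energy above the minimum at the reactant end of the path at ωB97M-V/def2-TZVP//B3LYP-D3(BJ)/def2-SVP in the gas phase that comes to 51.6 kcal/mol.

You asked whether there is a resting place on the way. The answer is that the path has a single stage.

Finally, go on past the top toward the product end and look once again at C7 between its old partner and its new one, reading both lengths and both bond orders against those you noted at the start: at 79% of the stretch of the path in which the bonds change the electronic energy at B3LYP-D3(BJ)/def2-SVP in the gas phase is 18.4 kcal/mol above the minimum at the reactant end of the path, with C7-O2 at 1.77 Å (bond order 0.76), C7-N3 at 2.14 Å (0.01).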